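I start with what the forecaster could see. It had no number of the calculation, only the structures and the bonds that change. I write the step down as drawn: `COc1cccc[n:9]1.C1CC1[CH2:4][Cl:1]>>COc1cccc[n+:9]1[CH2:4]C1CC1.[Cl-:1]`. As drawn, from left to right, this step is a Menshutkin-type alkylation of an azine at nitrogen by an alkyl halide. Partner A is `COc1cccc[n:9]1`, which bears N9, and partner B is `[Cl:1][CH2:4]C1CC1`, which bears Cl1 and C4.

I read the drawings before I think about energy. Partner A is built on a six-membered ring. N9 sits in that ring. A methoxy group stands on the carbon next to N9. Partner B has a three-membered carbon ring. That ring carries the methylene carbon C4, and C4 carries Cl1. N9-C4 forms. C4-Cl1 breaks. C4 is the one atom that both changing bonds share. Both partners are neutral as drawn. On the product side N9 bears a positive charge, and Cl1 stands alone as chloride.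

Now I walk the forecaster's route. The forecaster reasoned that N9 would attack C4 from the back and push chloride out. The forecaster expected the polar medium to help the transition state, with charge separating from neutral partners. It reasoned that a nitrogen attacking a primary alkyl chloride would keep a barrier of its own despite that help. The methoxy group beside N9 should weaken the nucleophile somewhat, judged against the same ring without that group. It should also stand in the way of the approach to C4. The three-membered ring on C4 should be compact, and it should lend C4 a little electron density through its bent bonds. Chloride was thought to be a moderate leaving group. The forecaster concluded with one figure for the barrier above the encounter complex. The forecaster reasoned that the ion pair at the product end would gain only some stabilization against the neutral pair. That should make the transition state central. It guessed one length for each of the two bonds.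

Four items stand open: the barrier, the length of N9-C4, the length of C4-Cl1, and the position of the transition state. I take them one at a time.

Height comes up for me now. One convention for every energy from here on: barriers are counted from the complex of the two partners; unless something else is named they are given in electronic energy, in a conductor-like polarizable continuum model of acetonitrile, at B3LYP-D3(BJ)/ma-def2-SVP (with p functions on hydrogen); the geometries were optimised in that medium too. The calculation gives a barrier of 15.9 kcal/mol in electronic energy above the complex of the two partners at B3LYP-D3(BJ)/ma-def2-SVP (with p functions on hydrogen) in a conductor-like polarizable continuum model of acetonitrile. The blind forecast of 25.0 kcal/mol for the barrier in electronic energy above the complex of the two partners at B3LYP-D3(BJ)/ma-def2-SVP (with p functions on hydrogen) in a conductor-like polarizable continuum model of acetonitrile came out 9.1 kcal/mol too high.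

Where does that climb go? The electronic distortion energy of partner A at B3LYP-D3(BJ)/ma-def2-SVP (with p functions on hydrogen) in a conductor-like polarizable continuum model of acetonitrile, 1.3 kcal/mol, is smaller than that of partner B, 17.8 kcal/mol. Against those costs stands an electronic interaction energy of -7.2 kcal/mol between the two distorted partners at the transition state at B3LYP-D3(BJ)/ma-def2-SVP (with p functions on hydrogen) in a conductor-like polarizable continuum model of acetonitrile. I also want the far end of the path. Here I have a reaction energy of -19.1 kcal/mol in electronic energy between the minima at the two ends of the path at B3LYP-D3(BJ)/ma-def2-SVP (with p functions on hydrogen) in a conductor-like polarizable continuum model of acetonitrile. The frontier orbitals are a quick check. The gap from the HOMO of partner A to the LUMO of partner B, 6.8 eV, and the gap from the HOMO of partner B to the LUMO of partner A, 6.8 eV, are about the same.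

Now the geometry, and I begin with the breaking bond. I read C4-Cl1 at 1.85 Å at the reactant end of the path and C4-Cl1 at 2.46 Å at the transition state. The forecast of 2.35 Å for C4-Cl1 came out 0.11 Å too short, which counts as a hit.

The forming bond is next. For it I take N9-C4 at 1.49 Å at the product end of the path and N9-C4 at 2.33 Å at the transition state. The forecast of 2.05 Å for N9-C4 came out 0.28 Å too short.

Lengths alone leave me short of the last item. How far has each bond come, and where has the charge gone? By bond order is meant the Wiberg bond order in the IAO basis, by charge the IAO charge. I begin with the atom that leaves. I compare Cl1 with a charge of -0.20 e at the reactant end of the path with Cl1 with a charge of -0.71 e at the transition state. For the attacking atom I compare N9 with a charge of -0.35 e at the reactant end of the path with N9 with a charge of -0.26 e at the transition state. Then I count by partner. Partner A has given up 0.18 e of charge at the transition state, and partner B has taken up 0.18 e of charge at the transition state.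

Now the bond orders. The optimised structure has a bond order of 0.22 for N9-C4 at the transition state and a bond order of 0.38 for C4-Cl1. N9-C4 has made 23% of its change in bond order, and C4-Cl1 has made 59% of its change in bond order. The two forming and breaking bonds have made 41% of their change in bond order on average. C4-Cl1 is further along than N9-C4 at the transition state. I also note a synchronicity of 0.56 at the transition state.

What shape has the whole path? The path runs in one stage. One item remains open, the position of the transition state. The blind forecast that the transition state would be central holds: the saddle point is central. On the same geometries the more reliable ωB97M-V/def2-TZVP gives this step a barrier of 23.6 kcal/mol and a reaction energy of -11.6 kcal/mol.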